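A: Start from the drawing, `C=C[N:7](N)[O:1][CH:5](C)N`. N7 carries a vinyl group, an amino group and O1. O1 is bonded to C5, and C5 carries a methyl group, an amino group and one hydrogen.

B: And the other side of the arrow?

A: `C=C[N+:7](N)([O-:1])[CH:5](C)N`. C5 now sits on N7. O1 stays on N7 but has let go of carbon. As drawn, N7 holds four substituents and a positive formal charge, and O1 holds a negative one.

B: Then the list of changes is brief. C5-O1 breaks, C5-N7 forms, and the bond between N7 and O1 is kept in both structures. The carbon moves from the oxygen to the neighbouring nitrogen.

A: Yes, and the vinyl group, the methyl group and both amino groups ride along as they are drawn.

B: Where do the geometries come from?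

A: The saddle point and the minima on both sides of it were optimised at B3LYP-D3(BJ)/def2-SVP. The remaining levels are single points on those structures. On conventions, what follows is electronic energy at B3LYP-D3(BJ)/def2-SVP in the gas phase wherever nothing else is named, with each barrier counted from the minimum at the reactant end of the path.

B: Then my questions. What does the dispersion term do to the barrier of this shift? What does going to the other level do to it? And how high is the barrier at each level?

A: Take the dispersion term to begin with: at B3LYP-D3(BJ)/def2-SVP, in electronic energy, the D3(BJ) dispersion term lowers the barrier, counted from the minimum at the reactant end of the path, by 1.2 kcal/mol.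

B: And the change of both method and basis set?

A: For that change, going from B3LYP-D3(BJ)/def2-SVP to ωB97M-V/def2-TZVP//B3LYP-D3(BJ)/def2-SVP, in electronic energy in the gas phase, moves the barrier, counted from the minimum at the reactant end of the path, by 0.9 kcal/mol, which counts as about the same.

B: Now the barriers themselves, in the same order of levels.

A: For the migration of C5, on the geometries optimised at B3LYP-D3(BJ)/def2-SVP, the saddle point's and those of the minima on both sides, the barrier in electronic energy above the minimum at the reactant end of the path in the gas phase comes to 52.8 kcal/mol at B3LYP-D3(BJ)/def2-SVP, 54.0 kcal/mol at B3LYP/def2-SVP and 53.6 kcal/mol at ωB97M-V/def2-TZVP.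

B: The product is drawn with separated formal charges. Where does it lie against the reactant minimum?

A: At the geometry's own level the step has a 14.2 kcal/mol reaction energy in electronic energy between the minima at the two ends of the path at B3LYP-D3(BJ)/def2-SVP in the gas phase.

B: With the dispersion term left out?

A: Then the calculation finds a 16.1 kcal/mol reaction energy in electronic energy between the minima at the two ends of the path at B3LYP/def2-SVP//B3LYP-D3(BJ)/def2-SVP in the gas phase.

B: And the last level?

A: There the two minima are separated by a 12.4 kcal/mol reaction energy in electronic energy between the minima at the two ends of the path at ωB97M-V/def2-TZVP//B3LYP-D3(BJ)/def2-SVP in the gas phase.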